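`CC[C:1]#[N+:8][N-:9]C.Fc1ccc([C:5]#[CH:3])cc1>>CC[c:1]1[n:8][n:9](C)[cH:3][c:5]1-c1ccc(F)cc1`

`CC[C:1]#[N+:8][N-:9]C.O=[N+]([O-])c1ccc([C:5]#[CH:3])cc1>>CC[c:1]1[n:8][n:9](C)[cH:3][c:5]1-c1ccc([N+](=O)[O-])cc1`

As drawn, from left to right, either reaction is a 1,3-dipolar cycloaddition of a nitrile imine to an alkyne.

Single change between the two drawings: the substituent on the aryl ring of the alkyne, fluorine in the 4-fluorophenyl member and a nitro group in the 4-nitrophenyl member. Everything else is identical. The nitrile imine is the same molecule in both: an ethyl group on C1, C1 triple-bonded to N8, N8 bonded to N9, and a methyl group on N9, with a formal plus on N8 and a formal minus on N9. The other molecule is a terminal alkyne: C3 carries the hydrogen, C5 carries the aryl ring.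

Two bonds form in both members, C1-C5 and N9-C3, and no bond is drawn as breaking. C1-N8 and C5-C3 are drawn triple on the left and stand as ring bonds on the right.

Where the change sits: C5 gains a bond, and the aryl ring hangs on C5. The fluorine or nitro group is on the ring carbon opposite the one bonded to C5, so it stands on no atom that gains a bond and next to none.

Each product is a pyrazole, with a five-membered ring holding two adjacent nitrogens. Going round the ring: C1, N8, N9, C3, C5, back to C1. The ethyl group stays on C1, the methyl group on N9, the hydrogen on C3 and the aryl ring on C5.

The numbers compared are electronic energies in the gas phase; one set of geometries, from B3LYP-D3(BJ)/def2-SVP, serves both levels; which barrier is the lower is said only for gaps over 1.0 kcal/mol; both members' barriers are counted from the separated molecules.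

The barriers at M06-2X/def2-TZVP are 8.2 kcal/mol for the 4-fluorophenyl member and 5.7 kcal/mol for the 4-nitrophenyl member; between the two lies a gap of 2.5 kcal/mol, the 4-nitrophenyl member being the lower.

At ωB97M-V/def2-TZVP one finds a barrier of 6.5 kcal/mol for the 4-fluorophenyl member and of 4.4 kcal/mol for the 4-nitrophenyl member: the two lie 2.1 kcal/mol apart, and the 4-nitrophenyl member has the lower barrier.

With the change of level the 4-fluorophenyl member's barrier moves by -1.7 kcal/mol and the 4-nitrophenyl member's by -1.3 kcal/mol; the gap between the two, counted as the 4-nitrophenyl member's barrier less the 4-fluorophenyl member's, changes from -2.5 kcal/mol to -2.1 kcal/mol, by 0.4 kcal/mol.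

Taking the counted pairs of the class together, 97 pairs of 120 reactions, a gap moves by 0.2 kcal/mol in the median where a barrier moves by 1.6 kcal/mol (sizes alone), and by 0.6 kcal/mol or less in eight pairs of ten; where the gap is called at M06-2X/def2-TZVP, in 60 pairs, the order holds at ωB97M-V/def2-TZVP in 56, turns in none and is too close to call in 4; this pair is among those counted.

As for a further pair of this class, what the gap is at M06-2X/def2-TZVP serves as the estimate at ωB97M-V/def2-TZVP, and 0.6 kcal/mol is what eight of ten keep within; a barrier by itself moves by 1.6 kcal/mol in the median, at least twice as far as a gap (0.2 kcal/mol); these numbers are on the change of level alone, not on how true either level is.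

This pair's gap moves by 0.4 kcal/mol, within the 0.6 kcal/mol that eight of ten keep; the pair's order holds: the 4-nitrophenyl member has the lower barrier at M06-2X/def2-TZVP and at ωB97M-V/def2-TZVP.

How often such an estimate holds was counted on some computed cases of the class; for further cases it may hold less often.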